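How high is the barrier of this step, and how far does that number differ from one level of theory to the next?

Let us begin with the drawing and leave the energies aside for a moment: `N#C[C:10]#[N+:5][CH-:2][C:4]1=[C:6]([CH3:1])CCC1>>N#C/[CH:10]=[N:5]/[CH:2]=[C:4]1/CCC[C:6]1=[CH2:1]`. Look at the left side. C1 is a methyl carbon, and one of its hydrogens is H1. C1 sits on C6, a ring carbon of a five-membered ring, and C6 is double-bonded to C4. C4 carries C2, a carbon with one hydrogen and a formal negative charge. C2 is bonded to N5, which has a formal positive charge and a triple bond to C10, and C10 carries the cyano group.

Now compare the right side. The former H1 sits on C10, and C1 has become a methylene end. H1-C1 breaks and H1-C10 forms. C1-C6 rises to a double bond, C4-C2 rises to a double bond, C6-C4 drops to a single bond, and N5-C10 drops from a triple to a double bond.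

The step drawn here, read from left to right, is a [1,6] shift of hydrogen from a methyl group, cis to the dipole on the far carbon of the vinyl group, to the nitrile carbon of a C-vinyl nitrile ylide, giving a 2-azatriene.

The saddle point and the minima on both sides were optimised at B3LYP-D3(BJ)/def2-SVP, and every other level you will meet here is a single point on those geometries. Two questions are open. What does it cost to carry H1 across to C10, and where does the product lie relative to the reactant?

Here is the convention to keep in mind: unless something else is named, an energy here is an electronic energy at B3LYP-D3(BJ)/def2-SVP in the gas phase and a barrier is counted from the reactant at its lowest located minimum. The step has a 16.6 kcal/mol barrier in electronic energy above the reactant at its lowest located minimum at B3LYP-D3(BJ)/def2-SVP in the gas phase. Its two ends are separated by a reaction energy that comes to -17.8 kcal/mol in electronic energy between the reactant and the product, each at its lowest located minimum at B3LYP-D3(BJ)/def2-SVP in the gas phase.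

Now take the other levels one at a time, beginning with the one that keeps the basis set of the geometry's own level. The saddle point there stands at a 15.3 kcal/mol barrier in electronic energy above the reactant at its lowest located minimum at PBE0-D3(BJ)/def2-SVP//B3LYP-D3(BJ)/def2-SVP in the gas phase. For the two ends, the same single points give a reaction energy that comes to -17.2 kcal/mol in electronic energy between the reactant and the product, each at its lowest located minimum at PBE0-D3(BJ)/def2-SVP//B3LYP-D3(BJ)/def2-SVP in the gas phase. Set against B3LYP-D3(BJ)/def2-SVP, PBE0-D3(BJ)/def2-SVP//B3LYP-D3(BJ)/def2-SVP lowers the barrier, counted from the reactant at its lowest located minimum, by 1.3 kcal/mol; both barriers are in electronic energy in the gas phase.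

The remaining level has a different functional and a different basis set. On the same geometries, the step has a 19.5 kcal/mol barrier in electronic energy above the reactant at its lowest located minimum at M06-2X/6-311+G(d,p)//B3LYP-D3(BJ)/def2-SVP in the gas phase. Its two ends are separated by a reaction energy that comes to -21.0 kcal/mol in electronic energy between the reactant and the product, each at its lowest located minimum at M06-2X/6-311+G(d,p)//B3LYP-D3(BJ)/def2-SVP in the gas phase. Set against B3LYP-D3(BJ)/def2-SVP, M06-2X/6-311+G(d,p)//B3LYP-D3(BJ)/def2-SVP raises the barrier, counted from the reactant at its lowest located minimum, by 2.9 kcal/mol; both barriers are in electronic energy in the gas phase.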